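The forecaster could see the structures, the bonds that change, the level of theory and the medium; the numbers of the calculation stayed hidden from it. The step as drawn is `C[CH2:4][OH:5].c1cc(C[CH:8]=[O:6])ccn1>>C[CH:4]=[O:5].c1cc(C[CH2:8][OH:6])ccn1`. As drawn, from left to right, this step is an uncatalysed transfer of two hydrogens from an alcohol to a carbonyl group. Partner A is `C[CH2:4][OH:5]`, which bears C4, H4, O5 and H5, and partner B is `[O:6]=[CH:8]Cc1ccncc1`, which bears O6 and C8. In partner A, C4 carries a methyl group, the hydrogen H4 and the hydroxyl oxygen O5, and O5 carries H5. In partner B, C8 is the aldehyde carbon, double-bonded to O6 and joined through one methylene group to a pyridine ring, at the ring position opposite its nitrogen. H4 must leave C4 for C8, and H5 must leave O5 for O6. H4-C4 and O5-H5 break, while H4-C8 and H5-O6 form. C4-O5 rises to a double bond, and C8-O6 drops to a single bond.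

The forecaster pictured H4 moving as a hydride and H5 moving as a proton. It reasoned that no metal or acid was present to polarize the carbonyl group. It reasoned that the partners alone would have to pay for distorting both carbon-oxygen bonds and for forcing H4 across the gap between C4 and C8. The forecaster judged the barrier from that cost. The forecaster argued that the methylene group should insulate the pyridine ring and that the two sides should therefore lie close in energy. Such a balance should place the transition state roughly midway, with H4 about equally shared between C4 and C8. The forecaster expected both partial bonds to H4 to be stretched beyond a normal carbon-hydrogen bond. It reasoned that H4-C4 should be marginally longer than H4-C8 because the methyl-substituted carbon should better stabilize developing positive character. The transfer of H5 between the oxygens should likewise stand near its midpoint. The forecaster concluded that the transition state would be central.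

Here the level is ωB97M-V/def2-TZVP//B3LYP-D3(BJ)/def2-SVP in the gas phase, energies are told in electronic energy and a barrier is measured from the separated molecules, save where something else is named. A first estimate of the climb is a barrier of 18.3 kcal/mol at B3LYP-D3(BJ)/def2-SVP in the gas phase, in electronic energy, above the separated molecules. Resolved into its parts, the 45.5 kcal/mol of electronic energy to distort partner A, the 15.9 kcal/mol of electronic energy to distort partner B and the electronic interaction energy of -43.1 kcal/mol between them add up to the barrier of 18.3 kcal/mol in electronic energy above the separated molecules at B3LYP-D3(BJ)/def2-SVP in the gas phase. The reference value for this step is a barrier of 27.0 kcal/mol at ωB97M-V/def2-TZVP//B3LYP-D3(BJ)/def2-SVP in the gas phase, in electronic energy, above the separated molecules, and the blind forecast of 33.0 kcal/mol for the barrier in electronic energy above the separated molecules at ωB97M-V/def2-TZVP//B3LYP-D3(BJ)/def2-SVP in the gas phase came out 6.0 kcal/mol too high. The overall step carries a -2.9 kcal/mol reaction energy at ωB97M-V/def2-TZVP//B3LYP-D3(BJ)/def2-SVP in the gas phase, in electronic energy, between the separate, relaxed molecules of the two sides.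

The path runs in one stage, and its saddle point has a single imaginary frequency of 1499i cm-1. The carbon side of the saddle point holds H4-C8 at 1.34 Å at the transition state; the forecast of 1.36 Å for H4-C8 came out 0.02 Å too long, which counts as a hit. The bond that H4 leaves starts as H4-C4 at 1.11 Å at the reactant end of the path and stands as H4-C4 at 1.36 Å at the transition state. The forecast of 1.38 Å for H4-C4 came out 0.02 Å too long, which counts as a hit. H5 lies between the two oxygens, with O5-H5 at 1.17 Å and H5-O6 at 1.21 Å.

Charges are IAO charges and bond orders are Wiberg bond orders in the IAO basis, at B3LYP-D3(BJ)/def2-SVP. Along the path H4-C4 and O5-H5 change together. The bonds being made appear as H4-C8 with a bond order of 0.47 at the transition state and H5-O6 with a bond order of 0.42. The bonds that partner A brings to the hydrogens stand as H4-C4 with a bond order of 0.45 and O5-H5 with a bond order of 0.46. The two carbon-oxygen bonds appear as C4-O5 with a bond order of 1.31 and C8-O6 with a bond order of 1.32. Across the pair, partner A has given up 0.23 e of charge at the transition state, and partner B has taken up 0.23 e of charge at the transition state. Turning to how far the bonds have come, on average the four forming and breaking bonds stand at 49% of their change in bond order at the transition state. The blind forecast that the transition state would be central holds: the transition state is central.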